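`C[S@:1](=[O:7])[S:8][CH2:4]c1ccc(F)cc1`

Start with the ring in which the bonds change: at the saddle point of this step, the reacting atoms H4, C4, S8, S1 and O7 form a ring of five atoms. Here is the reaction as drawn: `C[S@:1](=[O:7])[S:8][CH2:4]c1ccc(F)cc1>>C[S:1][OH:7].Fc1ccc([CH:4]=[S:8])cc1`. The step drawn here, read from left to right, is a syn elimination of a thiosulfinate over five centres, giving a thiocarbonyl compound and a sulfenic acid.

What do you have on the left? In `C[S@:1](=[O:7])[S:8][CH2:4]c1ccc(F)cc1`, S1 is a stereocentre bearing a methyl group, a double bond to O7 and a single bond to S8. S8 links S1 to C4, a methylene carbon that bears H4, a second hydrogen and a para-fluorophenyl group.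

Which bonds change? H4-C4 breaks, H4-O7 forms and S8-S1 breaks. Two molecules result. What is new in `C[S:1][OH:7]`? S1-O7 drops to a single bond, and O7 now bears the former H4, while S1 bears only its methyl group and O7. What is new in `Fc1ccc([CH:4]=[S:8])cc1`? C4-S8 rises to a double bond, and C4 now bears a single hydrogen.

B3LYP-D3(BJ)/def2-SVP, gas phase, for energies, geometries and harmonic frequencies alike; in this class one molecule passes through the saddle point, and both barriers count from the reactant at its lowest located minimum. No vibration is ever at rest; what all of them keep at absolute zero is the zero-point energy, and its change enters the barrier. In electronic energy the barrier is 15.4 kcal/mol, with zero-point energy 11.7 kcal/mol: this step's correction comes to -3.7 kcal/mol. The corrections of 96 counted steps of the class have a median of -3.5 kcal/mol; four fifths lie from -3.9 kcal/mol to -3.3 kcal/mol; the step told here lies inside that range. With only the electronic barrier of a further step in hand: take off 3.5 kcal/mol, keep 0.4 kcal/mol as margin; at least four of five counted steps lay inside. 15.4 kcal/mol less 3.5 kcal/mol leaves 11.9 kcal/mol; computed: 11.7 kcal/mol; the gap, 0.2 kcal/mol, lies inside the margin. The def2-SVP basis is too small for the bonds of oxidised sulfur. With the geometries unchanged, a better level, ωB97M-V/def2-TZVP, gives this step an electronic barrier of 26.4 kcal/mol.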